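The forecaster saw the structures, the bonds that change, the level of theory, the medium and the question. It saw no energy, no distance, no bond order and no charge. I start from the same place. Here is the step: `C[C:6]1=[C:1](c2ccncc2)[CH2:9]C[CH2:3]1>>C[C:6]1=[CH:3]C[CH:9]=[C:1]1c1ccncc1.[H][H]`. The step drawn here, read from left to right, is a loss of dihydrogen from a five-membered ring (a 1,4-elimination across the ring).

I read the structure before anything else. The ring has five atoms. C6 carries the methyl group and C1 carries the pyridyl ring. These two atoms share the ring's double bond. C3 is the ring neighbour of C6. C9 is the ring neighbour of C1. One methylene stands between C3 and C9. H3 sits on C3 and H9 sits on C9, and both of these hydrogens leave. So C3-H3 breaks, H9-C9 breaks and H9-H3 forms. On the right of the arrow, C6-C3 and C9-C1 are double bonds and C1-C6 is a single bond. I commit to that reading and move on.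

Now the forecaster's thinking. The forecaster reasoned that the step would be unfavourable in energy. It reasoned that two strong carbon-hydrogen bonds were being traded for one hydrogen-hydrogen bond and one extra pi bond. The forecaster inferred a figure for the barrier from that balance. It judged that the transition state would be late. Both carbon-hydrogen bonds should be stretched there, and H9-H3 should be close to formed. The forecaster expected H9-C9 to be the longer of the two breaking bonds. It reasoned that loosening H9-C9 would develop conjugation between the new double bond at C9 and the pyridyl ring on C1. The methyl group on C6 was thought to give C3 only weak help.

I leave that reasoning here and turn to the calculation. The setting, unless another is named: electronic energy, ωB97M-V/def2-TZVP//B3LYP-D3(BJ)/def2-SVP, the gas phase, with a barrier measured from the reactant at its lowest located minimum. I begin with the two ends of the step. Between them stands a reaction energy of 33.5 kcal/mol in electronic energy between the separate, relaxed molecules of the two sides at ωB97M-V/def2-TZVP//B3LYP-D3(BJ)/def2-SVP in the gas phase. Next comes the climb to the saddle point. The calculation gives a barrier that comes to 65.7 kcal/mol in electronic energy above the reactant at its lowest located minimum at ωB97M-V/def2-TZVP//B3LYP-D3(BJ)/def2-SVP in the gas phase. The blind forecast of 62.0 kcal/mol for the barrier in electronic energy above the reactant at its lowest located minimum at ωB97M-V/def2-TZVP//B3LYP-D3(BJ)/def2-SVP in the gas phase lies 3.7 kcal/mol under the calculated value.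

On to the geometry, taking the bond on the pyridyl side. The path runs from H9-C9 at 1.11 Å at the reactant end of the path to H9-C9 at 1.57 Å at the transition state. The forecast of 1.54 Å for H9-C9 is 0.03 Å shorter than the calculated value and counts as a hit. Now the bond on the methyl side. Here the path runs from C3-H3 at 1.11 Å at the reactant end of the path to C3-H3 at 1.58 Å at the transition state. The forecast of 1.50 Å for C3-H3 is 0.08 Å shorter than the calculated value and counts as a hit. I set the two side by side: H9-C9 at the transition state, 1.57 Å, and C3-H3, 1.58 Å, are about the same. The remaining distance belongs to the new bond. The saddle point has H9-H3 at 0.99 Å at the transition state, and the product end has H9-H3 at 0.76 Å at the product end of the path.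

Distances are one reading, and electrons are another. Bond orders are Wiberg bond orders in the IAO basis and charges are IAO charges, at B3LYP-D3(BJ)/def2-SVP. For the three forming and breaking bonds, the saddle point has a bond order of 0.49 for H9-H3 at the transition state, a bond order of 0.40 for H9-C9 and a bond order of 0.39 for C3-H3. Around the ring it has a bond order of 1.35 for C9-C1, a bond order of 1.37 for C6-C3 and a bond order of 1.40 for C1-C6.

Then the charges, atom by atom. The path takes H9 from a charge of 0.12 e on H9 at the reactant end of the path to a charge of 0.01 e on H9 at the transition state. Its carbon runs from a charge of -0.24 e on C9 at the reactant end of the path to a charge of -0.15 e on C9 at the transition state. The other hydrogen runs from a charge of 0.12 e on H3 at the reactant end of the path to a charge of 0.01 e on H3 at the transition state. Its carbon runs from a charge of -0.24 e on C3 at the reactant end of the path to a charge of -0.16 e on C3 at the transition state.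

How does the change run along the path? Along the path the bonds change in one stage, and along the path C3-H3 and H9-C9 change together. The calculation also has a synchronicity of 0.94 at the transition state. How far has each bond come at the saddle point? H9-H3 stands at 49% of its change in bond order at the transition state. H9-C9 stands at 58% of its change in bond order, and C3-H3 stands at 59% of its change in bond order. C3-H3 and H9-C9 are about equally far along at the transition state. On average the three forming and breaking bonds stand at 55% of their change in bond order at the transition state. The blind forecast that the transition state would be late does not hold: the saddle point is central.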